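Which carbon of the alkyne goes to which end of the ring here, and how high is the barrier each way round?

Let us start from the drawing, before any energy comes in. One partner is `O=C1CC[N+:6](=[CH2:2])[N-:4]1`, a five-membered ring. Its N6 carries a positive formal charge and holds the exocyclic methylene C2 by a double bond. Its N4 carries a negative formal charge and sits directly beside the carbonyl carbon of the ring. Two ring methylene groups lead from that carbonyl carbon back to N6. So the two reacting ends have different neighbours: C2 is a methylene end with two hydrogens, and N4 has the carbonyl group next door.

The other partner is `Cl[C:9]#[CH:8]`. Its two carbons differ in one substituent: C9 bears the chlorine and C8 bears a hydrogen. Each end of the ring partner has to bond to one alkyne carbon, so two bonds form and there are two ways to pair them.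

In one pairing, `O=C1CC[N+:6](=[CH2:2])[N-:4]1.Cl[C:9]#[CH:8]>>O=C1CC[N:6]2[CH2:2][CH:8]=[C:9](Cl)[N:4]12`, C2-C8 forms and N4-C9 forms. This is the substituted carbon at nitrogen path, and its product is `O=C1CCN2CC=C(Cl)N12`. In the other pairing, `O=C1CC[N+:6](=[CH2:2])[N-:4]1.Cl[C:9]#[CH:8]>>O=C1CC[N:6]2[CH2:2][C:9](Cl)=[CH:8][N:4]12`, C2-C9 forms and N4-C8 forms. This is the substituted carbon at carbon path, and its product is `O=C1CC[N:6]2[CH2:2][C:9](Cl)=[CH:8][N:4]12`. On both paths the C2-N6 double bond drops to a single bond, and the triple bond of the alkyne becomes a double bond. Each product, as drawn, holds two five-membered rings.

Now, what would one expect from the structures alone? The forecaster reasoned that N4 would be the end that leads the bond formation. It reasoned that N4 would seek the most accessible alkyne carbon. The forecaster judged that this carbon would be C8, the one without chlorine. The forecaster thought that chlorine on the carbon next to N4 would come close to the ring and the carbonyl region. It reasoned that the small methylene end C2 could take C9 easily. The forecaster expected that the substituted carbon at carbon path would have the lower barrier.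

Unless something else is named, an energy here is an electronic energy at ωB97M-V/def2-TZVP on geometries from B3LYP-D3(BJ)/def2-SVP in the gas phase and a barrier is counted from the separated molecules. On the two barriers, the blind forecast that the substituted carbon at carbon path would have the lower barrier does not hold: the barrier in electronic energy above the separated molecules at ωB97M-V/def2-TZVP//B3LYP-D3(BJ)/def2-SVP in the gas phase on the substituted carbon at carbon path, 10.0 kcal/mol, and that on the substituted carbon at nitrogen path, 10.1 kcal/mol, are about the same.

Now let us follow each path to its saddle point. The bond orders are of Wiberg's kind, in the IAO basis and the charges are IAO charges, at B3LYP-D3(BJ)/def2-SVP. In the pairing of C2 with C8, C2-C8 has made 31% of its change in bond order at the transition state of the substituted carbon at nitrogen path, and N4-C9 has made 20% of its change in bond order. In the pairing of C2 with C9, C2-C9 has made 30% of its change in bond order at the transition state of the substituted carbon at carbon path, and N4-C8 has made 23% of its change in bond order. By this measure the bond to C2 is ahead on both paths, so the forecast that N4 would lead the bond formation does not hold.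

Where does that place the saddle points along the reaction? The transition state is early in both paths.

Next, set the two barriers side by side. The barrier in electronic energy above the separated molecules at ωB97M-V/def2-TZVP//B3LYP-D3(BJ)/def2-SVP in the gas phase of the substituted carbon at nitrogen path and that of the substituted carbon at carbon path lie 0.1 kcal/mol apart, which counts as about the same. The substituted carbon at carbon path and the substituted carbon at nitrogen path lie too close to name a winner.

What about the charges at these saddle points? The two paths are about the same in the charge on C2 and the charge on N4, all at the transition state. The alkyne carbons are the place to look next, C8 and then C9 on each path. The path that bonds C8 to C2 carries -0.28 e on C8 at the transition state of the substituted carbon at nitrogen path and -0.08 e on C9. The path that bonds C9 to C2 carries -0.19 e on C8 at the transition state of the substituted carbon at carbon path and -0.15 e on C9.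

Now look past the saddle points to the finished rings. For these products, the calculation has it that the reaction energy in electronic energy between the separate, relaxed molecules of the two sides at ωB97M-V/def2-TZVP//B3LYP-D3(BJ)/def2-SVP in the gas phase on the substituted carbon at carbon path, -64.2 kcal/mol, is lower than that on the substituted carbon at nitrogen path, -61.3 kcal/mol.

The same two barriers can also be read with the method that gave the geometries. Lastly, the barrier in electronic energy above the separated molecules at B3LYP-D3(BJ)/def2-SVP in the gas phase on the substituted carbon at carbon path, 6.0 kcal/mol, and that on the substituted carbon at nitrogen path, 5.9 kcal/mol, are about the same.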